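The bonds that have to be broken in `C[C@@:9]1(c2ccc(Cl)cc2)[CH2:5][C:4](=O)[O:8]1>>C[C:9](c1ccc(Cl)cc1)=[CH2:5].O=[C:4]=[O:8]` are C5-C4 and C9-O8, and the double bonds that have to be made are C5-C9 and O8-C4. As drawn, from left to right, this step is a loss of carbon dioxide from a beta-lactone ([2+2] cycloreversion to an alkene).

The reactant is one four-membered ring, running C9, C5, C4, O8 and closing back on C9, with single bonds along all four of its edges. The two bonds that break, C5-C4 and C9-O8, share no atom. C9 is a quaternary stereocentre: besides its ring partners C5 and O8 it carries a methyl group and a para-chlorophenyl group. C5 is a ring methylene, with two hydrogens and no other substituent. C4 is the carbonyl carbon of the lactone, joined to C5 and O8 in the ring and doubly bonded to an oxygen outside it, an oxygen that carries no label. O8 is the ring oxygen, bonded to C4 on one side and to C9 on the other. The chlorine sits para on the aryl ring, and neither it, the ring nor the methyl group has a bond among those that change.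

The products are two separate molecules. In `[CH2:5]=[C:9](C)c1ccc(Cl)cc1` the new double bond joins C9 and C5, C9 now bears the methyl and aryl groups and C5 is a terminal methylene, and the stereocentre of the reactant is gone. In `O=[C:4]=[O:8]` C4 carries two double bonds to oxygen, one of them to O8.

On geometries from B3LYP-D3(BJ)/def2-SVP throughout: electronic energies in the gas phase, with barriers from the reactant at its lowest located minimum. The barrier of this step: 30.5 kcal/mol at B3LYP-D3(BJ)/def2-SVP; 37.3 kcal/mol at ωB97M-V/def2-TZVP; the move, +6.8 kcal/mol. Eight of ten of the 166 steps of its class computed alike show a move between +4.3 kcal/mol and +8.0 kcal/mol, with a median of +6.4 kcal/mol: this step lies inside that span. For a next step of this class computed alike: add the class's median to the barrier at B3LYP-D3(BJ)/def2-SVP and allow for 2.1 kcal/mol: so near the sum came to the barrier at ωB97M-V/def2-TZVP in eight of ten or more of these steps. For this step the sum is 36.9 kcal/mol and the barrier at ωB97M-V/def2-TZVP 37.3 kcal/mol: 0.4 kcal/mol apart, within the allowance.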